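`COC(=O)[C:5]1=[CH:6]C[CH:2]=[CH:1]1.FC(F)(F)[CH:3]=[O:9]>>COC(=O)[C:5]1=[CH:1][C@@H:2]2C[C@H:6]1[C@@H:3](C(F)(F)F)[O:9]2`

`COC(=O)[C:5]1=[CH:6]C[CH:2]=[CH:1]1.C[CH:3]=[O:9]>>COC(=O)[C:5]1=[CH:1][C@H:2]2C[C@@H:6]1[C@H:3](C)[O:9]2`

The pair shown is made of two reactions of a single class: from left to right as drawn, a hetero-Diels-Alder reaction of a diene with a heterodienophile each time.

The trifluoromethyl member has a trifluoromethyl group on C3 and the methyl member has a methyl group there: this is the single change between the two structures. On the left-hand side of each reaction stand two separate molecules. One of them, in both members, is a five-membered carbon ring with the double bonds C6-C5 and C1-C2, a methylene carbon linking C6 and C2, and a methyl ester group on C5. The other is an aldehyde, with C3 as its carbonyl carbon and O9 as its carbonyl oxygen. On the right-hand side of each reaction stands one bicyclic molecule: a six-membered ring of C6, C5, C1, C2, O9 and C3, with the methylene carbon bridging C2 and C6. Two bonds are new on the right-hand side in both members: C6-C3 forms between the five-membered ring and the aldehyde carbon, and C2-O9 forms between that ring and the aldehyde oxygen. No bond is gone outright. C3-O9 drops to a single bond, as do C6-C5 and C1-C2, and C5-C1 rises to a double bond. The changed group stands on C3 on both sides, directly on an atom whose bonds change: on the left-hand side on the carbonyl carbon, on the right-hand side on the ring carbon bonded to C6 and O9.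

The reaction energies compared come from the single level B3LYP-D3(BJ)/def2-SVP, for the gas phase; the structures of reactants and products were optimised once, at B3LYP-D3(BJ)/def2-SVP, and their harmonic frequencies come from that level too; lower means further towards the negative; at 1.0 kcal/mol or less apart, two reaction energies are too close to call; one definition serves both members: right-hand side less left-hand side, taken between the separate, relaxed molecules of the two sides; the zero-point-corrected energy of a molecule is its electronic energy together with what its harmonic vibrations hold at absolute zero.

Taken in electronic energy, the reaction energy is -19.5 kcal/mol in the trifluoromethyl member's case and -9.4 kcal/mol in the methyl member's; the two differ by 10.1 kcal/mol, with the trifluoromethyl member the lower.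

In the zero-point-corrected energy the reaction energy of the trifluoromethyl member is -14.3 kcal/mol and that of the methyl member -3.9 kcal/mol; the two differ by 10.4 kcal/mol, with the trifluoromethyl member the lower.

The methyl member's reaction energy less the trifluoromethyl member's equals the energy of an exchange on paper, in which the methyl member's reaction runs forwards and the trifluoromethyl member's backwards.

On going from electronic energy to the zero-point-corrected energy the reaction energy of the trifluoromethyl member shifts by +5.2 kcal/mol, the one of the methyl member by +5.5 kcal/mol: the difference goes from +10.1 kcal/mol to +10.4 kcal/mol, a change of 0.3 kcal/mol.

Within the class (479 counted pairs from 470 reactions), one reaction energy shifts by 5.2 kcal/mol and a pair's difference by 0.2 kcal/mol (median sizes); in eight pairs out of ten the difference changes by 0.4 kcal/mol at most; 337 pairs can be ranked in electronic energy, and in the zero-point-corrected energy the ranking is unchanged in 329, reversed in none and lost, as too close, in 8; that count includes this pair.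

For one more pair from the class, take the difference as it stands in electronic energy and use that value in the zero-point-corrected energy: eight pairs out of ten stay within 0.4 kcal/mol; of the 337 ranked pairs the ranking survives in 329; for a single reaction energy the median shift is 5.2 kcal/mol, two times the difference's 0.2 kcal/mol or more; the accuracy of the harmonic treatment is not what these counts test.

Carried over unchanged, this pair's difference would be off by 0.3 kcal/mol, within the 0.4 kcal/mol allowed; the ranking is the same both times: the trifluoromethyl member lies lower in electronic energy and in the zero-point-corrected energy.

How often such an estimate holds was counted on some computed cases of the class; for further cases it may hold less often.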